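Exam question: what barrier does the step `C[C:7](C)=[CH2:9].C[NH:8][CH2:3]C>>C/[N:8]=[CH:3]/C.C[CH:7](C)[CH3:9]` have, and what margin belongs to a further step of its class?

The bonds to be made are C7-H3 and C9-H8, and the bonds to be broken are H3-C3 and H8-N8. The class of this step gathers steps that start from two molecules, drawn from a public data set and recomputed at one level, in each of which, as here, two carbon-hydrogen bonds form, a carbon-hydrogen bond breaks, a hydrogen-nitrogen bond breaks, a carbon-nitrogen single bond becomes a double bond and a carbon-carbon double bond becomes a single bond. In the steps of one class the same bonds change and the same ones share an atom; the members have at most 10 non-hydrogen atoms.

One reactant is an alkene whose double bond C7-C9 joins C7, which bears two methyl groups, to C9, a methylene end. The other is N-methylethylamine, a secondary amine: N8 bears a methyl group, H8 and an ethyl group, and C3 is the methylene carbon of that ethyl group, bearing its methyl group, H3 and one other hydrogen. The amine supplies both hydrogens, and each alkene carbon receives one. C7-C9 drops to a single bond and C3-N8 rises to a double bond. At the saddle point the reacting atoms form a ring of six atoms, running C7, H3, C3, N8, H8, C9 and back to C7. The products are an imine and an alkane. In the imine, N-methylethanimine, C3 bears a methyl group and one hydrogen and N8 bears a methyl group, and these two methyl groups stand on opposite sides of the new double bond as drawn. In the alkane, C7 bears the former H3 and two methyl groups, and C9 is now a methyl carbon bearing the former H8.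

Both barriers count from the separated molecules, at B3LYP-D3(BJ)/def2-SVP, with geometries and harmonic frequencies of that level, as ideal gases at 298.15 K and 1 atm each; in this class two molecules meet at the saddle point. To the electronic barrier are added the changes in zero-point energy and thermal enthalpy and the entropy term, which is minus the temperature times the change in entropy. +7.7 kcal/mol: that is the correction of this step, whose barrier is 34.9 kcal/mol in electronic energy and 42.6 kcal/mol in free energy. Taken alone the entropy term amounts to +12.5 kcal/mol; joining two freely moving molecules into one unit at the saddle point trades translation and rotation for vibration. 51 steps of the class are counted: their median correction is +8.4 kcal/mol, and four of five run from +7.5 kcal/mol to +9.2 kcal/mol; this step's correction lies inside that range. On a further step of the class add 8.4 kcal/mol to the electronic barrier and keep a margin of 0.9 kcal/mol: that held in at least four of five counted steps. The rule's answer for this step is 43.3 kcal/mol, the calculated barrier 42.6 kcal/mol; they part by 0.7 kcal/mol: inside the margin. This step's electronic barrier is better taken from ωB97M-V/def2-TZVP, which on the same geometries gives 44.0 kcal/mol.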